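In this case the forecaster could see the structures, the bonds that change, the level, the medium and what was asked; it could see no number of the calculation. The reaction as drawn is `C[B:2](C)[O:3][C:9](c1ccccc1F)=[CH2:5].[CH2:6]=[O:7]>>C[B:2](C)[O:7][CH2:6][CH2:5][C:9](c1ccccc1F)=[O:3]`. The step drawn here, read from left to right, is an aldol addition of a boron enolate to an aldehyde over a ring of six in which boron passes from the enolate's oxygen to the aldehyde's. Partner A is `[CH2:5]=[C:9]([O:3][B:2](C)C)c1ccccc1F`, which bears B2, O3, C5 and C9, and partner B is `[CH2:6]=[O:7]`, which bears C6 and O7.

Several things can be read off the drawing. In partner A, boron sits on O3 and carries two methyl groups, while C9 bears an aryl ring with fluorine in the ortho position and is joined by a double bond to the terminal C5. In partner B, C6 and O7 are joined by a double bond. Read around the ring, the atoms run B2, O3, C9, C5, C6, O7 and back to B2. The two new bonds are C5-C6 and B2-O7, and O3-B2 breaks. C9-O3 rises to a double bond, while C5-C9 and O7-C6 each drop to a single bond.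

The forecaster reasoned that partner B was unhindered and strongly electrophilic. It judged the boron to be a good acceptor. It concluded that the partners should recognise each other early. The forecaster expected C5-C6 to stay long at the saddle point, since carbon-carbon bond formation should trail the transfer at boron. It reasoned that O3-B2 would stretch only slightly from its resting value, because boron should keep a strong interaction with both oxygens until past the saddle. The forecaster reasoned that the ortho fluorine would make the enolate slightly less nucleophilic. It expected the methyl groups to lower the acidity of the boron slightly. The forecaster reasoned that both effects would nudge the barrier up a little. It guessed a single value for the barrier above the complex of the two partners. The forecaster concluded that the transition state should resemble the reactants and lie early along the path.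

The optimised saddle point has a single imaginary frequency of 103i cm-1. Its six reacting atoms form a ring in the chair shape. For scale, the calculation has a C5-C6 distance of 1.52 Å at the product end of the path. The optimised transition state has a C5-C6 distance of 2.72 Å at the transition state. The forecast of 2.20 Å for C5-C6 is 0.52 Å shorter than the calculated value.

What of the boron end of the ring? There the computed path pairs an O3-B2 distance of 1.38 Å at the reactant end of the path with an O3-B2 distance of 1.47 Å at the transition state. The forecast of 1.47 Å for O3-B2 is exactly the calculated value and counts as a hit. B2-O7 at the transition state, 1.71 Å, is longer than O3-B2, 1.47 Å. For that same incoming bond the calculation has a B2-O7 distance of 1.36 Å at the product end of the path.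

Lengths aside, the bond orders are of Wiberg's kind, in the IAO basis and the charges are IAO charges, at B3LYP-D3(BJ)/def2-SVP. How far has each bond travelled? The saddle point carries a bond order of 0.11 for C5-C6 at the transition state, a bond order of 0.53 for B2-O7 and a bond order of 0.88 for O3-B2. C5-C6 stands at 11% of its change in bond order; B2-O7 stands at 41% of its change in bond order; O3-B2 stands at 24% of its change in bond order. The three forming and breaking bonds have made 25% of their change in bond order on average. The blind forecast that the transition state would be early holds: the transition state is early. The same structure has a synchronicity of 0.69 at the transition state. In the motion across the saddle, C5-C6 makes up 79% of the stretching of the three forming and breaking bonds in the imaginary mode, and B2-O7 makes up 20% of the stretching of the three forming and breaking bonds in the imaginary mode.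

How does charge move between the two partners? Partner A has taken up 0.20 e of charge at the transition state, and partner B has given up 0.20 e of charge at the transition state. At O7 the computed values are O7 with a charge of -0.34 e at the reactant end of the path and O7 with a charge of -0.24 e at the transition state. At C5 the pair is C5 with a charge of -0.35 e at the reactant end of the path and C5 with a charge of -0.41 e at the transition state.

The energies remain. Energies are given in electronic energy at ωB97M-V/def2-TZVP//B3LYP-D3(BJ)/def2-SVP in the gas phase, unless something else is named, and a barrier is counted from the complex of the two partners. How is the work of reaching the saddle shared out? The electronic distortion energy of partner A at B3LYP-D3(BJ)/def2-SVP in the gas phase, 21.6 kcal/mol, is larger than that of partner B, 1.5 kcal/mol. Against that stands an electronic interaction energy of -26.0 kcal/mol between the two distorted partners at the transition state at B3LYP-D3(BJ)/def2-SVP in the gas phase. Across the whole step the calculation has a -30.1 kcal/mol reaction energy in electronic energy between the minima at the two ends of the path at ωB97M-V/def2-TZVP//B3LYP-D3(BJ)/def2-SVP in the gas phase. For the climb itself, the computed path carries a barrier in electronic energy above the complex of the two partners at ωB97M-V/def2-TZVP//B3LYP-D3(BJ)/def2-SVP in the gas phase that comes to 5.7 kcal/mol. The blind forecast of 9.0 kcal/mol for the barrier in electronic energy above the complex of the two partners at ωB97M-V/def2-TZVP//B3LYP-D3(BJ)/def2-SVP in the gas phase lies 3.3 kcal/mol over the calculated value.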